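`COC(=O)O[C:8]1=[C:7](C(=O)OC)[C@@H:6]2O[C@H:4]1[CH:1]=[CH:9]2`

A methyl carbonate group, attached through one of its oxygen atoms, sits on C8, and a methyl ester group, attached through its carbonyl carbon, sits on C7, the two ends of one carbon-carbon double bond: `COC(=O)O[C:8]1=[C:7](C(=O)OC)[C@@H:6]2O[C@H:4]1[CH:1]=[CH:9]2>>COC(=O)O[C:8]#[C:7]C(=O)OC.o1[cH:6][cH:9][cH:1][cH:4]1`.

As drawn, from left to right, this step is a retro-Diels-Alder loss of an alkyne from a 7-oxanorbornadiene to a furan.

The reactant is a single bicyclic molecule. Its six-membered carbon ring runs C4, C8, C7, C6, C9, C1, and one oxygen atom bridges C4 and C6. Each of these two bridgehead carbons carries one hydrogen and has no other substituent. C4 is bonded to C8 and C6 is bonded to C7, and these are the ring bonds at stake. The ring holds a second carbon-carbon double bond, C9-C1, and each of its two carbons carries one hydrogen.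

The product side has two molecules, and every species in the step is neutral as drawn. One product is an open-chain alkyne with C8 and C7 as its two triply bonded carbons, the carbonate group at one end and the ester group at the other. The second product is unsubstituted furan, a five-membered ring of the oxygen, C4, C1, C9 and C6, with C4 and C6 as the carbons bonded to oxygen.

Two bonds break: C6-C7 and C4-C8. No pair of atoms that stands apart in the reactant is joined on the product side. C8-C7 rises to a triple bond. In the furan, C6-C9 rises to a double bond, C1-C4 rises to a double bond, and C9-C1 drops to a single bond.

The energies are electronic, in the gas phase; both levels are run on one set of geometries, from B3LYP-D3(BJ)/def2-SVP; reaction energies are differences between the separate, relaxed molecules of the two sides. This step's reaction energy is 25.8 kcal/mol at M06-2X/def2-TZVP and 31.2 kcal/mol at ωB97M-V/def2-TZVP: the reaction energy shifts by +5.4 kcal/mol. Over 242 counted steps of this class, the same change of level shifts the reaction energy by +4.5 kcal/mol in the median, by +3.7 kcal/mol to +5.5 kcal/mol in eight of ten; this step is among those counted and lies inside that span. On a further step of the class, its reaction energy at M06-2X/def2-TZVP plus 4.5 kcal/mol stands for the one at ωB97M-V/def2-TZVP, with a margin of 1.0 kcal/mol (how far that span reaches from its median); that margin is on the change of level alone. This step by the rule: 25.8 kcal/mol plus 4.5 kcal/mol comes to 30.3 kcal/mol; the calculation at ωB97M-V/def2-TZVP has 31.2 kcal/mol; the difference, 0.9 kcal/mol, is inside the margin.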